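`Clc1ccc([C:1]([CH:8]=[C:5]=[O:4])=[O:2])cc1.C[C:6]#[C:9]C`

A chlorophenyl ring, its chlorine para to the point of attachment, sits on C1, and a methyl group sits on each of C6 and C9 in the reaction `Clc1ccc([C:1]([CH:8]=[C:5]=[O:4])=[O:2])cc1.C[C:6]#[C:9]C>>C[c:6]1[o:2][c:1](-c2ccc(Cl)cc2)[cH:8][c:5](=[O:4])[c:9]1C`. As drawn, from left to right, this step is a [4+2] cycloaddition of an alpha-oxoketene with an alkyne to a 4H-pyran-4-one. The alpha-oxoketene carries two carbon-oxygen double bonds: O2 on C1, as an aryl ketone, and O4 on C5, as the ketene end of the molecule. Between these two carbons stands C8, which bears one hydrogen, has a single bond to C1 and has a double bond to C5. The atoms O2, C1, C8 and C5 form a chain of four, with O2 and C5 as its ends, and O4 stands outside this chain on C5. In the alkyne, a triple bond joins C6 and C9, and neither carbon bears a hydrogen. The two ends of the alkyne carry the same group, so either orientation of the alkyne draws the same product. Two bonds form, O2-C6 and C5-C9, and none breaks as drawn. O2-C1 drops to a single bond. C1-C8 rises to a double bond. C8-C5 drops to a single bond. C6-C9 drops to a double bond. The product holds a new six-membered ring of O2, C1, C8, C5, C9 and C6. In it, O2 bridges C1 and C6, C5 is a ring carbonyl carbon bearing O4 and bonded to C9, C8 keeps its hydrogen, and C1 keeps the chlorophenyl ring. Gas phase, electronic energies, barriers from the separated molecules; the geometries come from B3LYP-D3(BJ)/def2-SVP. At B3LYP-D3(BJ)/def2-SVP this step's barrier is 13.1 kcal/mol, at ωB97M-V/def2-TZVP 20.6 kcal/mol: a move by +7.5 kcal/mol. Eight of ten of the 127 steps of its class computed alike show a move between +6.1 kcal/mol and +8.2 kcal/mol, with a median of +7.4 kcal/mol: this step lies inside that span. In eight of ten or more of these steps the class's median, added to the barrier at B3LYP-D3(BJ)/def2-SVP, gave the barrier at ωB97M-V/def2-TZVP to within 1.3 kcal/mol: on a next step of the class computed alike allow for that much. For this step the sum is 20.5 kcal/mol and the barrier at ωB97M-V/def2-TZVP 20.6 kcal/mol: 0.1 kcal/mol apart, within the allowance; taken as it is, the barrier at B3LYP-D3(BJ)/def2-SVP misses that at ωB97M-V/def2-TZVP by 7.5 kcal/mol; this step is itself among the 127 steps counted.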